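In `CO[C@:9]1(C2OCCO2)[CH:4]=[CH:5][C:6]1=O>>CO/[C:9](C1OCCO1)=[CH:4]/[CH:5]=[C:6]=O`, C9 on the left carries two groups, a methoxy group and an acetal group, and is bonded to C4 and C6 as well. The acetal group is a five-membered ring of three carbons and two oxygens, attached through the carbon that lies between the two oxygens. On one side of C9 stands C6, the ketone carbon with its oxygen. On the other side stands C4, which bears one hydrogen and is double bonded to C5; C5 also bears one hydrogen and is joined to C6. The reactant is a four-membered carbon ring holding one ketone and one carbon-carbon double bond, and C9 is a stereocentre as drawn. The one bond that breaks is C6-C9, and this opens the ring to a chain. C4-C9 rises to a double bond, C6-C5 rises to a double bond, and C5-C4 drops to a single bond. In the open chain C6 bears two double bonds, one to C5 and one to its oxygen, and C9, no longer a stereocentre, is an alkene carbon. Of this reaction's class 33 reactions are computed by us and summarised on a card (the numbers of one class's reactions, counted together); each is, as drawn, an electrocyclic ring opening of a cyclobutenone to a vinylketene; they all start from a cyclobutenone with one group or two groups at position 4 and a substituted alkyl group at position 2, 3 or 4; of each the card counts the path that forms the new stereogenic double bond in the (E) form. Measured from the minimum at the reactant end of the path, every barrier here is an electronic energy at ωB97M-V/def2-TZVP//B3LYP-D3(BJ)/def2-SVP in the gas phase. On the card the middle eight tenths of the barriers run from 26.1 kcal/mol to 30.9 kcal/mol, around a median of 28.2 kcal/mol. Tried on its own members, each left out in turn, the median of the others misses the calculated barrier by 1.8 kcal/mol on the mean; 67% of these estimates lie within two kcal/mol. Without this reaction in the count the card's median, its estimate, is 28.3 kcal/mol. Computed for this reaction itself, the barrier is 26.7 kcal/mol. The range of eight in ten of the card's barriers has this one inside it. Estimate and calculation lie 1.6 kcal/mol apart, the estimate too high; on the mean the card errs by 1.8 kcal/mol, so this miss is about as large. At the saddle point, in eight of ten of the card's reactions C6-C9 measures between 2.08 Å and 2.17 Å; the card's estimate is 2.13 Å, the calculated length 2.14 Å.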